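Student: When a paper quotes a barrier for this rearrangement, how far does the number depend on the level that was used?

Tutor: Begin with the ring of atoms in which the bonds change. Take the reactant `CO[C:6](=[CH2:5])[O:3][CH2:7][C:8](C1OCCO1)=[CH2:1]` and walk along it: C5, C6, O3, C7, C8, C1. These six atoms form a chain with a double bond at each end, C5-C6 on one side and C8-C1 on the other, and the single bond O3-C7 in the middle. C6 also carries a methoxy group, and C8 carries a five-membered ring with two oxygen atoms. In the product `CO[C:6]([CH2:5][CH2:1][C:8](C1OCCO1)=[CH2:7])=[O:3]` the two chain ends are joined. C5-C1 forms and O3-C7 breaks. C6-O3 rises to a double bond, which gives the carbonyl of a methyl ester, and C7-C8 rises to a double bond as well. C5-C6 drops to a single bond, and C8-C1 drops to a single bond. At the saddle point the reacting atoms form a ring of six atoms, and its shape is a chair.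

That is what the structures tell us. They leave the energies open. How high is the barrier? What energy does the reaction set free? And what does each level say about both?

To speak of energies we need a convention: what follows is electronic energy at B3LYP-D3(BJ)/def2-SVP in the gas phase wherever nothing else is named, with each barrier counted from the reactant at its lowest located minimum. The saddle point and the minima on both sides were optimised at B3LYP-D3(BJ)/def2-SVP, and every other level is a single point on those structures. For the geometry's own level the result is a barrier of 18.1 kcal/mol in electronic energy above the reactant at its lowest located minimum at B3LYP-D3(BJ)/def2-SVP in the gas phase. Beside it stands a -37.8 kcal/mol reaction energy in electronic energy between the separate, relaxed molecules of the two sides at B3LYP-D3(BJ)/def2-SVP in the gas phase.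

Now the other levels, one name after another. The nearest in name yields a barrier of 19.5 kcal/mol in electronic energy above the reactant at its lowest located minimum at B3LYP/6-31G(d)//B3LYP-D3(BJ)/def2-SVP in the gas phase, and in electronic energy in the gas phase, the change from B3LYP-D3(BJ)/def2-SVP to B3LYP/6-31G(d)//B3LYP-D3(BJ)/def2-SVP raises the barrier, counted from the reactant at its lowest located minimum, by 1.3 kcal/mol.

Next come two levels that share a name and differ in basis set. With the one, the calculation finds a barrier of 20.8 kcal/mol in electronic energy above the reactant at its lowest located minimum at PBE0-D3(BJ)/def2-SVP//B3LYP-D3(BJ)/def2-SVP in the gas phase; in electronic energy in the gas phase, the change from B3LYP-D3(BJ)/def2-SVP to PBE0-D3(BJ)/def2-SVP//B3LYP-D3(BJ)/def2-SVP raises the barrier, counted from the reactant at its lowest located minimum, by 2.7 kcal/mol. With the other we get a barrier of 20.9 kcal/mol in electronic energy above the reactant at its lowest located minimum at PBE0-D3(BJ)/def2-TZVP//B3LYP-D3(BJ)/def2-SVP in the gas phase, and in electronic energy in the gas phase, the change from B3LYP-D3(BJ)/def2-SVP to PBE0-D3(BJ)/def2-TZVP//B3LYP-D3(BJ)/def2-SVP raises the barrier, counted from the reactant at its lowest located minimum, by 2.8 kcal/mol.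

Two levels remain. One of them has a barrier of 25.0 kcal/mol in electronic energy above the reactant at its lowest located minimum at M06-2X/def2-TZVP//B3LYP-D3(BJ)/def2-SVP in the gas phase, and in electronic energy in the gas phase, the change from B3LYP-D3(BJ)/def2-SVP to M06-2X/def2-TZVP//B3LYP-D3(BJ)/def2-SVP raises the barrier, counted from the reactant at its lowest located minimum, by 6.9 kcal/mol. Its companion number is a -34.7 kcal/mol reaction energy in electronic energy between the separate, relaxed molecules of the two sides at M06-2X/def2-TZVP//B3LYP-D3(BJ)/def2-SVP in the gas phase. For the remaining level, in electronic energy in the gas phase, the change from B3LYP-D3(BJ)/def2-SVP to ωB97M-V/def2-TZVP//B3LYP-D3(BJ)/def2-SVP raises the barrier, counted from the reactant at its lowest located minimum, by 5.8 kcal/mol. The energy of the whole step there is a -37.1 kcal/mol reaction energy in electronic energy between the separate, relaxed molecules of the two sides at ωB97M-V/def2-TZVP//B3LYP-D3(BJ)/def2-SVP in the gas phase.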